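Here on the board we have the whole step as drawn: `Cc1nc(c(C)nc1/C=C/C(N1CCC=CC1=O)=O)/[CH:5]=[CH:3]/C(N1C(C=CCC1)=O)=O.C1[CH:2]=[CH:1][CH:6]=[CH:8]1>>N1(C(=O)/C=C/c2c(C)nc([C@H:5]3[C@H:8]4[CH:6]=[CH:1][C@@H:2]([C@@H:3]3C(N3CCC=CC3=O)=O)C4)c(n2)C)C(=O)C=CCC1`. Let us read it slowly. The substrate carries two like arms on its central six-membered ring, and the labels mark one of them. C5 is bonded to the central ring. C3 bears a carbonyl group whose nitrogen lies in a second six-membered ring, and that nitrogen also carries a ring carbonyl. In the cyclopentadiene the labels run C8, C6, C1, C2, and the ring's methylene carbon is joined to C8 and to C2. In the product C5-C8 and C3-C2 are new bonds. C5-C3, C8-C6 and C1-C2 each drop to a single bond, and C6-C1 rises to a double bond. The other arm of the substrate stands in the product as it stands in the reactant.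

This is a Diels-Alder reaction.

What can be said from the drawings? The forecaster was shown the structures, the bonds that change, the method and what was asked, and no number. The forecaster reasoned that the C5-C3 double bond should be a good dienophile because of the imide carbonyl on C3. It reasoned that the second ring carbonyl would draw on the shared nitrogen and leave the first carbonyl a strong acceptor. The forecaster expected the ring on C5 to lower the acceptor orbital of the alkene further. Against this, the forecaster reasoned that the substituent on C5 and the lost conjugation with the ring would raise the barrier. The forecaster argued that an electronic energy would carry no entropy penalty, and that the diene should gain attraction by lying against the imide. The forecaster judged that these opposing effects should fix the barrier at one figure.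

For the transition state the forecaster expected two forming bonds of unequal length. The forecaster reasoned that the carbonyl would polarize the alkene and give C5 the larger acceptor coefficient. It expected C5-C8 to be the shorter of the two for that reason. It expected the pull of the ring and its hindrance at C5 to keep the difference moderate.

Now we turn to the calculation. OrbMol v2 (a neural network potential) gave energies and coordinates. The potential was fitted to ωB97M-V/def2-TZVPD. Geometries and energies both carry a correction from a small network trained on related steps at the potential's target DFT level. Energies are gas-phase electronic energy, measured from the separate molecules.

The step as drawn has an energy of reaction of -25.6 kcal/mol, between the isolated, relaxed molecules of both sides. The climb comes out as a barrier of 12.5 kcal/mol. The blind guess of 10.0 kcal/mol for the barrier lay 2.5 kcal/mol too low. The barrier is that of one starting conformer.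

Next we ask how far each bond has changed. Bond orders (Wiberg) and charges were taken from GFN2-xTB. The forming bonds show a C5-C8 bond order of 0.36 at the saddle point and a C3-C2 bond order of 0.30. Within the cyclopentadiene we read a C8-C6 bond order of 1.42, a C6-C1 bond order of 1.42 and a C1-C2 bond order of 1.46. The alkene of the substrate has a C5-C3 bond order of 1.39. The substrate has taken up electron density at the transition state, and the cyclopentadiene has given up electron density at the saddle point.

Now the lengths. In the product we read C5-C8 at 1.57 Å in the path's last minimum and C3-C2 at 1.57 Å at the path's product end. We turn to the bond at C5 and read C5-C8 at 2.13 Å in the transition structure. The forecast of 2.15 Å for C5-C8 proved 0.02 Å too long. At C3 the calculation gives C3-C2 measuring 2.25 Å at the transition state. The guess of 2.36 Å for C3-C2 came out 0.11 Å too long. The carbonyl group on the alkene lies away from the diene (exo), and the other approach is not told here.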